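Here is the step as drawn: `c1ccc([N+:6](=[CH2:3])[O-:5])cc1.CO[CH:7]=[CH2:1]>>CO[C@@H:7]1[CH2:3][N:6](c2ccccc2)[O:5][CH2:1]1`. Two bonds have to be made, C3-C7 and O5-C1, and nothing is cut outright. C3-N6 drops to a single bond. C7-C1 drops to a single bond. The step drawn here, read from left to right, is a 1,3-dipolar cycloaddition of a nitrone to an alkene.

Now the partners, as a chemist reads them. In `[CH2:3]=[N+:6]([O-:5])c1ccccc1` the phenyl ring stands on N6, which carries the positive charge, O5 carries the negative charge, and C3 is a methylene end double-bonded to N6. In `[CH2:1]=[CH:7]OC` the methoxy group stands on C7, and C1 is the methylene end of the double bond. The new bonds join C3 to the carbon that bears the methoxy group, and O5 to C1. In the product `CO[C@H:7]1[CH2:1][O:5][N:6](c2ccccc2)[CH2:3]1`, C7, C3, N6, O5 and C1 are linked into a ring of five atoms, with the methoxy group on C7 and the phenyl ring on N6.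

The saddle point between these two sides and the minima on both sides were optimised at B3LYP-D3(BJ)/def2-SVP. At the saddle point the reacting atoms form a ring of five atoms, and this saddle point is the exo one. Two questions are open for anyone planning this step. How high is the barrier? And how far does that number differ when the same structures are taken through other levels?

Every other level here is a single point on those optimised structures. Unless something else is named, barriers are counted from the separated molecules and given in electronic energy, in the gas phase, at B3LYP-D3(BJ)/def2-SVP. What each single point does to the barrier comes ahead of the barriers themselves. In the opening single point, set against B3LYP-D3(BJ)/def2-SVP, B3LYP/6-31G(d)//B3LYP-D3(BJ)/def2-SVP raises the barrier, counted from the separated molecules, by 6.3 kcal/mol; both barriers are in electronic energy in the gas phase. Keeping the method of the optimisation and changing its basis set, set against B3LYP-D3(BJ)/def2-SVP, B3LYP-D3(BJ)/def2-TZVP//B3LYP-D3(BJ)/def2-SVP raises the barrier, counted from the separated molecules, by 4.8 kcal/mol; both barriers are in electronic energy in the gas phase. With a new method and a new basis set, set against B3LYP-D3(BJ)/def2-SVP, M06-2X/6-311+G(d,p)//B3LYP-D3(BJ)/def2-SVP raises the barrier, counted from the separated molecules, by 4.5 kcal/mol; both barriers are in electronic energy in the gas phase. Another pairing of method and basis set comes next: set against B3LYP-D3(BJ)/def2-SVP, ωB97M-V/def2-TZVP//B3LYP-D3(BJ)/def2-SVP raises the barrier, counted from the separated molecules, by 5.8 kcal/mol; both barriers are in electronic energy in the gas phase. With the basis set of the optimisation kept and a new method, set against B3LYP-D3(BJ)/def2-SVP, ωB97X-D/def2-SVP//B3LYP-D3(BJ)/def2-SVP raises the barrier, counted from the separated molecules, by 3.0 kcal/mol; both barriers are in electronic energy in the gas phase.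

With those differences in hand, level after level on the same structures (the saddle point and the minima on both sides, from B3LYP-D3(BJ)/def2-SVP), the barrier in electronic energy above the separated molecules in the gas phase reads 10.1 kcal/mol at B3LYP-D3(BJ)/def2-SVP, 16.4 kcal/mol at B3LYP/6-31G(d), 14.9 kcal/mol at B3LYP-D3(BJ)/def2-TZVP, 14.6 kcal/mol at M06-2X/6-311+G(d,p), 15.9 kcal/mol at ωB97M-V/def2-TZVP and 13.1 kcal/mol at ωB97X-D/def2-SVP.

Now the other end of the step: how much energy lies between the ring product and the two starting molecules? The calculation has a reaction energy of -31.3 kcal/mol between the separate, relaxed molecules of the two sides, in electronic energy at B3LYP-D3(BJ)/def2-SVP in the gas phase. In the same order of levels, next stand a reaction energy of -26.1 kcal/mol between the separate, relaxed molecules of the two sides, in electronic energy at B3LYP/6-31G(d)//B3LYP-D3(BJ)/def2-SVP in the gas phase and a reaction energy of -24.1 kcal/mol between the separate, relaxed molecules of the two sides, in electronic energy at B3LYP-D3(BJ)/def2-TZVP//B3LYP-D3(BJ)/def2-SVP in the gas phase. Behind those come a reaction energy of -34.5 kcal/mol between the separate, relaxed molecules of the two sides, in electronic energy at M06-2X/6-311+G(d,p)//B3LYP-D3(BJ)/def2-SVP in the gas phase and a reaction energy of -34.1 kcal/mol between the separate, relaxed molecules of the two sides, in electronic energy at ωB97M-V/def2-TZVP//B3LYP-D3(BJ)/def2-SVP in the gas phase. The line closes with a reaction energy of -37.5 kcal/mol between the separate, relaxed molecules of the two sides, in electronic energy at ωB97X-D/def2-SVP//B3LYP-D3(BJ)/def2-SVP in the gas phase.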